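The forecaster thought of the two molecules first, and of which ends of each would have to meet. The step as drawn is `CC(=O)N[c:7]1o[cH:2][cH:3][cH:4]1.CC/[CH:1]=[N:9]/C>>CC[C@H:1]1[C@H:2]2O[C@:7](NC(C)=O)([CH:4]=[CH:3]2)[N:9]1C`. The step drawn here, read from left to right, is a hetero-Diels-Alder reaction of a diene with a heterodienophile. Partner A is `CC(=O)N[c:7]1[cH:4][cH:3][cH:2]o1`, which bears C2, C3, C4 and C7, and partner B is `CC/[CH:1]=[N:9]/C`, which bears C1 and N9. In partner A the oxygen of the five-membered ring stands between C2 and C7, and the acetamido group stands on C7. In partner B the ethyl group stands on C1 and a methyl group on N9. Two bonds form, C2-C1 and C7-N9, and the ring oxygen ends up bridging C2 and C7. C1-N9 drops to a single bond, as do C2-C3 and C4-C7, while C3-C4 gains double-bond character.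

The forecaster reasoned that the acetamido group would push electron density into the ring and make C2 its most nucleophilic site. It reasoned that C1 would be the electrophilic end of partner B. The forecaster concluded that C2-C1 should be short at the transition state, and that C7-N9 should remain long. The forecaster argued that the barrier would have to pay for the ring's lost stabilisation and for a bridged skeleton. It thought a simple imine would be only a moderate partner, but that the amido group would help. From these costs the forecaster inferred a single figure for the barrier. The forecaster judged that one short bond, one long bond and a partial loss of ring stabilisation would make the transition state central.

The calculation follows the exo path, and the reacting atoms at the transition state form a ring of six atoms. For the carbon-carbon contact, the optimised structure has C2-C1 measuring 1.95 Å at the transition state, and the path closes on C2-C1 measuring 1.57 Å at the product end of the path. The blind forecast of 2.05 Å for C2-C1 at the transition state turned out 0.10 Å too long, which counts as a hit. On the carbon-nitrogen side, the computed geometry shows C7-N9 measuring 2.12 Å, and the path closes on C7-N9 measuring 1.50 Å at the product end of the path. The blind forecast of 2.55 Å for C7-N9 at the transition state turned out 0.43 Å too long.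

By bond order is meant the Wiberg bond order in the IAO basis, by charge the IAO charge. The two new contacts appear as C2-C1 with a bond order of 0.53 at the transition state and C7-N9 with a bond order of 0.34. Within the old ring the structure carries C3-C4 with a bond order of 1.57, C2-C3 with a bond order of 1.24 and C4-C7 with a bond order of 1.23. The imine bond appears as C1-N9 with a bond order of 1.38. C2-C1 has covered 57% of the way to its product bond order, and C7-N9 has covered 37% of the way to its product bond order. On average the two forming bonds stand at 47% of their change in bond order, alongside a synchronicity of 0.79 at the transition state. The blind forecast that the transition state would be central holds: the saddle point is central. Along the path the bonds change in one stage.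

The two molecules also exchange charge on the way up: partner A has given up 0.18 e of charge at the transition state, and partner B has taken up 0.18 e of charge at the transition state.

Energies come at the end of this account. What follows is electronic energy at B3LYP-D3(BJ)/def2-SVP in the gas phase, with each barrier counted from the separated molecules, wherever nothing else is named. On the frontier orbitals, the gap from the HOMO of partner A to the LUMO of partner B, 5.7 eV, is smaller than the gap from the HOMO of partner B to the LUMO of partner A, 6.4 eV. For the overall step the calculation arrives at a reaction energy that comes to -2.5 kcal/mol between the separate, relaxed molecules of the two sides, in electronic energy at B3LYP-D3(BJ)/def2-SVP in the gas phase. The climb itself divides into distortion and interaction. The 25.5 kcal/mol of electronic energy to distort partner A, the 19.5 kcal/mol of electronic energy to distort partner B and the electronic interaction energy of -23.5 kcal/mol between them add up to the barrier of 21.5 kcal/mol in electronic energy above the separated molecules at B3LYP-D3(BJ)/def2-SVP in the gas phase. The blind forecast of 21.0 kcal/mol for the barrier in electronic energy above the separated molecules at B3LYP-D3(BJ)/def2-SVP in the gas phase turned out 0.5 kcal/mol too low, which counts as a hit.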